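On seeing the two structures, the forecaster thought of a three-atom unit adding across a triple bond. The reaction is `C=CC[N+:9](=[CH2:6])[O-:2].c1ccc([C:8]#[CH:4])nc1>>C=CC[N:9]1[CH2:6][C:8](c2ccccn2)=[CH:4][O:2]1`, and partner A is `C=CC[N+:9](=[CH2:6])[O-:2]`, which bears O2, C6 and N9, and partner B is `[CH:4]#[C:8]c1ccccn1`, which bears C4 and C8. In partner A the atoms C6, N9 and O2 lie in a row, with a formal positive charge on N9 and a formal negative charge on O2. In partner B the triple bond joins C8, which carries the pyridyl ring, to the terminal carbon C4. C6-C8 forms and O2-C4 forms, so a ring closes; as drawn, the product ring has five atoms.

The forecaster reasoned that the methylene end of partner A carries no substituent and that this should keep the barrier moderate. It reasoned further that the pyridyl ring would make C4 the electrophilic end of the triple bond, and that C8 could carry the charge that develops. The contact of O2 with C4 was therefore expected to be the tighter of the two, while the contact at the substituted carbon C8 was expected to stay longer. The forecaster judged this orientation to be the less favourable one, so it expected the barrier toward the upper end of the range it had in mind. The forecaster argued that turning two pi bonds into sigma bonds should release much energy, so the saddle point should come before the midpoint of the change.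

Geometry is the first question. In the optimised saddle point the reacting atoms form a ring of five atoms, and the structure has a single imaginary frequency of 405i cm-1. The carbon-carbon contact appears as C6-C8 measuring 2.20 Å at the transition state, against C6-C8 measuring 1.51 Å at the product end of the path. The blind forecast of 2.30 Å for C6-C8 at the transition state came out 0.10 Å too long, which counts as a hit. The oxygen-carbon contact appears as O2-C4 measuring 2.07 Å, against O2-C4 measuring 1.35 Å at the product end of the path. For this second distance, the blind forecast of 2.15 Å for O2-C4 at the transition state came out 0.08 Å too long, which counts as a hit.

How far have the bonds come at that point? A convention is needed here: by bond order is meant the Wiberg bond order in the IAO basis, by charge the IAO charge, at B3LYP-D3(BJ)/def2-SVP. In the calculation, the bond order of C6-C8 at the transition state, 0.33, and that of O2-C4, 0.35, are about the same. Within the triple bond the calculation finds a bond order of 2.43 for C8-C4 at the transition state. Counted as progress, the two forming bonds have made 32% of their change in bond order on average. On the position of the saddle point along the path, the blind forecast that the transition state would be early holds: the saddle point is early.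

The energies come next, and their convention is this: unless something else is named, an energy here is an electronic energy at ωB97M-V/def2-TZVP on geometries from B3LYP-D3(BJ)/def2-SVP in the gas phase, and a barrier is counted from the complex of the two partners. The product side lies at a reaction energy in electronic energy between the minima at the two ends of the path at ωB97M-V/def2-TZVP//B3LYP-D3(BJ)/def2-SVP in the gas phase that comes to -45.7 kcal/mol. The climb to the saddle point is a 17.4 kcal/mol barrier in electronic energy above the complex of the two partners at ωB97M-V/def2-TZVP//B3LYP-D3(BJ)/def2-SVP in the gas phase. As to that height, the blind forecast of 16.0 kcal/mol for the barrier in electronic energy above the complex of the two partners at ωB97M-V/def2-TZVP//B3LYP-D3(BJ)/def2-SVP in the gas phase came out 1.4 kcal/mol too low, which counts as a hit.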